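Student: In `C[C:3](=[O:2])[C@@H:7](C1OCCO1)[SiH3:5]>>C/[C:3]([O:2][SiH3:5])=[CH:7]\C1OCCO1`, which bonds change, and what can I carry over to a further step like it?

Tutor: On the drawing, Si5-O2 is the new bond on the product side, and Si5-C7 is the bond that is gone. The step drawn here, read from left to right, is a 1,3-shift of a silyl group from carbon to oxygen.

On the left stands a ketone. C3 is its carbonyl carbon, double-bonded to O2, carrying a methyl group and joined by a single bond to C7. As drawn, C7 is a stereocentre with four different partners: C3, Si5, one hydrogen and a ring carbon. That ring carbon belongs to a five-membered ring of three carbons and two oxygens, and it is bonded to both ring oxygens. Si5 carries three hydrogens.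

On the right stands a silyl enol ether. O2 bridges C3 and Si5, and C3-O2 drops to a single bond. C7-C3 rises to a double bond. C7 is no stereocentre on this side: beside the double bond, it bears one hydrogen and the ring carbon.

Each reaction energy is taken between the reactant and the product, each at its lowest located minimum; both levels are run on one set of geometries, from B3LYP-D3(BJ)/def2-SVP; the energies are electronic, in the gas phase. From B3LYP-D3(BJ)/def2-SVP to ωB97M-V/def2-TZVP this step's reaction energy goes from -3.5 kcal/mol to -5.4 kcal/mol, a shift of -1.9 kcal/mol. In this class, with 203 steps counted, the same change of level shifts the reaction energy by -1.8 kcal/mol in the median, by -2.6 kcal/mol to -0.4 kcal/mol in eight of ten; this step, one of those counted, lies inside that span. For a further step of this class, take 1.8 kcal/mol off the value at B3LYP-D3(BJ)/def2-SVP, and the result estimates its reaction energy at ωB97M-V/def2-TZVP; the margin is 1.4 kcal/mol, as far as that span reaches from the median; what the margin covers is the shift's spread among the counted steps, not the error of either level. Worked on this step, -3.5 kcal/mol less 1.8 kcal/mol makes -5.3 kcal/mol; the value computed at ωB97M-V/def2-TZVP is -5.4 kcal/mol; 0.1 kcal/mol apart, inside the margin.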